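`O=[C:5]1[CH2:9][CH:4]=[C:6](c2ccoc2)[CH2:2][O:8]1`

A furan ring stands on C6, bonded through a ring carbon one atom away from the furan oxygen. C6 carries no hydrogen, and the furan is the one group on any of the reacting carbons apart from hydrogens and the carbonyl oxygen. Next to C6 lie C4, which bears one hydrogen, and C2, a methylene carbon. The drawn ring double bond joins C4 and C6, so the furan stands on an alkene carbon. C2 is bonded to the ring oxygen O8, and O8 to the carbonyl carbon C5. C5 also carries the unlabelled carbonyl oxygen and is bonded to C9, a second methylene carbon, which closes the ring at C4.

The whole molecule is `O=C1CC=C(c2ccoc2)CO1`, or with its labels `O=[C:5]1[CH2:9][CH:4]=[C:6](c2ccoc2)[CH2:2][O:8]1`. It is a cyclic ester with a six-membered ring of five carbons and one oxygen.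

The reaction as drawn is `O=[C:5]1[CH2:9][CH:4]=[C:6](c2ccoc2)[CH2:2][O:8]1>>O=[C:5]=[O:8].c1cc([C:6]([CH:4]=[CH2:9])=[CH2:2])co1`. Two bonds break, C9-C5 and C2-O8, and no new bond forms between atoms that were unbonded. The ring opens at both places and its ester part leaves as one piece of three atoms. O8-C5 rises to a double bond, and C5 now holds its two oxygens as carbon dioxide, `O=C=O`. The four carbons left behind form a chain running C2, C6, C4, C9. Here C6-C2 rises to a double bond, C9-C4 rises to a double bond and C4-C6 drops to a single bond. That chain is the diene `[CH2:9]=[CH:4][C:6](=[CH2:2])c1ccoc1`. C2 and C9 are its two methylene ends, C4 keeps its hydrogen, and the furan ring, unchanged as drawn, stays on C6, an inner carbon of the diene.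

A card of this reaction's class is counted over 34 reactions that we have computed ourselves, each with a path that joins its two ends; each is, as drawn, a retro-hetero-Diels-Alder loss of carbon dioxide from a 3,6-dihydro-2-pyranone to a diene; all of them start from a 3,6-dihydro-2-pyranone with a group at position 5. A barrier counts from the minimum at the reactant end of the path; all energies are electronic, at ωB97M-V/def2-TZVP//B3LYP-D3(BJ)/def2-SVP in the gas phase. On the card the middle eight tenths of the barriers run from 44.6 kcal/mol to 47.2 kcal/mol, around a median of 46.3 kcal/mol. As an estimate for a member left out, the median of the others has a mean absolute error of 0.8 kcal/mol; for 85% of the members it lies within two kcal/mol. For this reaction the estimate, the median of the other members, is 46.3 kcal/mol. Calculated, the barrier is 46.2 kcal/mol. Among the card's barriers this one lies inside the span that holds eight of ten. The estimate missed by 0.1 kcal/mol, too high; that is smaller than the card's mean error of 0.8 kcal/mol. At the saddle point, C9-C5 measures 1.77 Å to 1.82 Å in eight of ten of the card's reactions, 1.79 Å by the card's estimate and 1.79 Å in the calculation; C2-O8 measures 2.13 Å to 2.18 Å in eight of ten of the card's reactions, 2.16 Å by the card's estimate and 2.16 Å in the calculation. The saddle point is central, judged by how far the bond changes have come.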